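`C[CH:3]=[O:9].[NH2:4][N:1]=[O:8]`

Notes to self on this addition step, bonds first. Two bonds have to be made: C3-O8 forms and O9-H4 forms. One has to go: N4-H4 breaks. The drawn structures also change their multiple bonds. N4-N1 rises to a double bond, N1-O8 drops to a single bond, and C3-O9 drops to a single bond.

The players are `C[CH:3]=[O:9]`, whose carbonyl carbon is C3 and whose carbonyl oxygen is O9, and `[NH2:4][N:1]=[O:8]`, where N4 carries H4 and N1 links N4 to the terminal oxygen O8. The product is `[H]/[N:4]=[N:1]/[O:8][CH:3](C)[OH:9]`: C3 now holds both oxygens, O9 has picked up H4, and O8 bridges C3 and N1.

Trace the reacting atoms round: C3, O9, H4, N4, N1, O8, then back to C3. At the saddle point these atoms form a ring of six.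

Geometries: the saddle point and the minima on both sides were optimised once, at B3LYP-D3(BJ)/def2-SVP in the gas phase. Every other level below is a single point on those same structures, nothing reoptimised.

Questions to keep open while reading on. How high is the barrier at the level that found the geometries? How much does the number move when only the level changes? Which way does each shift go?

Convention for these notes: unless something else is named, an energy here is an electronic energy at B3LYP-D3(BJ)/def2-SVP in the gas phase, and a barrier is counted from the separated molecules.

For the climb at the geometry's own level the calculation gives a barrier of 7.8 kcal/mol in electronic energy above the separated molecules at B3LYP-D3(BJ)/def2-SVP in the gas phase.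

Now the other levels, taken by name. The nearest relative keeps the same basis set, and there the calculation gives a barrier of 11.5 kcal/mol in electronic energy above the separated molecules at B3LYP/def2-SVP//B3LYP-D3(BJ)/def2-SVP in the gas phase. As for the shift, going from B3LYP-D3(BJ)/def2-SVP to B3LYP/def2-SVP//B3LYP-D3(BJ)/def2-SVP, in electronic energy in the gas phase, raises the barrier, counted from the separated molecules, by 3.8 kcal/mol.

Next, the two levels that carry a different basis set. For the first of them the calculation gives a barrier of 11.9 kcal/mol in electronic energy above the separated molecules at M06-2X/def2-TZVP//B3LYP-D3(BJ)/def2-SVP in the gas phase. Against the geometry's own level, going from B3LYP-D3(BJ)/def2-SVP to M06-2X/def2-TZVP//B3LYP-D3(BJ)/def2-SVP, in electronic energy in the gas phase, raises the barrier, counted from the separated molecules, by 4.2 kcal/mol.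

For the remaining level the calculation gives a barrier of 13.1 kcal/mol in electronic energy above the separated molecules at ωB97M-V/def2-TZVP//B3LYP-D3(BJ)/def2-SVP in the gas phase. Here, going from B3LYP-D3(BJ)/def2-SVP to ωB97M-V/def2-TZVP//B3LYP-D3(BJ)/def2-SVP, in electronic energy in the gas phase, raises the barrier, counted from the separated molecules, by 5.3 kcal/mol.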